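`CCC(=O)[N-:5][N+:8](C)=[CH2:4].N#CC[C:1]#[CH:6]>>CCC(=O)[N:5]1[N:8](C)[CH2:4][CH:6]=[C:1]1CC#N`

`CCC(=O)[N-:5][N+:8](C)=[CH2:4].c1cc([C:1]#[CH:6])co1>>CCC(=O)[N:5]1[N:8](C)[CH2:4][CH:6]=[C:1]1c1ccoc1`

The two reactions shown share their class: either one, taken from left to right as drawn, is a 1,3-dipolar cycloaddition of an azomethine imine to an alkyne.

The cyanomethyl member and the 3-furyl member share one molecule on the left-hand side. Its chain starts at N5, which bears a propanoyl group and a formal minus charge. N5 is joined to N8, which bears a methyl group and a formal plus charge, and N8 is double-bonded to C4, a methylene end. The second molecule on the left-hand side of each member is a terminal alkyne, with C1 triple-bonded to C6 and a hydrogen on C6.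

The right-hand side of each reaction is one neutral molecule holding a five-membered ring. The ring atoms, in sequence, are N5, N8, C4, C6 and C1. Two bonds are new on this side: C4-C6 forms, and N5-C1 forms. C4-N8 drops to a single bond, C6-C1 drops to a double bond, and both formal charges are gone.

The one group that changes is the group on C1. In the cyanomethyl member it is a methylene carbon carrying a cyano group, with the cyano group one carbon away from C1. In the 3-furyl member it is a furan ring, bonded to C1 through a ring carbon. On both sides of each reaction this group is bonded directly to C1, an atom whose bonds change.

The four reaction energies are electronic energies, computed for the gas phase; either member's reaction energy is a difference between the separate, relaxed molecules of the two sides: right-hand side less left-hand side; the same structures, those optimised at B3LYP-D3(BJ)/def2-SVP, are used at both levels; two reaction energies within 1.0 kcal/mol of each other are too close to call; otherwise the more negative one is named as the lower.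

The cyanomethyl member has a reaction energy of -60.9 kcal/mol at B3LYP/def2-SVP, the 3-furyl member one of -54.2 kcal/mol; the difference comes to 6.7 kcal/mol, and the lower value belongs to the cyanomethyl member.

At B3LYP-D3(BJ)/def2-SVP the reaction energy of the cyanomethyl member is -69.3 kcal/mol and that of the 3-furyl member -63.2 kcal/mol; the cyanomethyl member's reaction energy is the lower of the two, by 6.1 kcal/mol.

Subtracting the cyanomethyl member's reaction energy from the 3-furyl member's gives the energy of a formal exchange: the 3-furyl member's reaction forwards, the cyanomethyl member's backwards.

As the level changes, the cyanomethyl member's reaction energy shifts by -8.4 kcal/mol, the 3-furyl member's by -9.0 kcal/mol; with its sign, the difference is +6.7 kcal/mol before and +6.1 kcal/mol after the change, 0.6 kcal/mol apart.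

From 257 reactions of this class 263 pairs were formed and counted: one reaction energy shifts by 7.6 kcal/mol and a pair's difference by 0.6 kcal/mol (median sizes); in eight pairs out of ten the difference changes by 0.9 kcal/mol at most; ranking is possible at B3LYP/def2-SVP for 214 pairs: at B3LYP-D3(BJ)/def2-SVP the ranking comes out the same in 193, opposite in none, too close to call in 21; this pair was itself counted for the class.

On a further pair from this class, estimate the difference at B3LYP-D3(BJ)/def2-SVP by the one at B3LYP/def2-SVP; eight times out of ten the two lie within 0.9 kcal/mol; of the 214 ranked pairs the ranking survives in 193; a difference changes by 0.6 kcal/mol in the median, a reaction energy on its own shifts by 7.6 kcal/mol: at least twice as much; agreement between the two settings is counted; the accuracy of either level is a separate matter.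

Held against that rule, this pair's difference changes by 0.6 kcal/mol, within the rule's 0.9 kcal/mol; at B3LYP/def2-SVP as at B3LYP-D3(BJ)/def2-SVP, the lower reaction energy belongs to the cyanomethyl member.

How often such an estimate holds was counted on some computed cases of the class; for further cases it may hold less often.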